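Which bonds have to be made and broken in this step: `N#C[C:4]([CH:7]=[CH2:3])=[CH2:8].C[C:1](C1CC1)=[S:5]>>C[C@@:1]1(C2CC2)[CH2:8][C:4](C#N)=[CH:7][CH2:3][S:5]1`?

The step drawn here, read from left to right, is a hetero-Diels-Alder reaction of a diene with a thiocarbonyl compound.

Two new bonds are needed: C8-C1 forms between an end of the diene and the thiocarbonyl carbon, and C3-S5 forms between the diene's other end and the sulfur. What is lost on the way to the product is double-bond character. C1-S5 drops to a single bond, C8-C4 and C7-C3 each drop to a single bond, and C4-C7 rises to a double bond.

Now the molecules themselves. The diene is a chain of four carbons, C8, C4, C7 and C3, with methylene ends at C8 and C3. C4 carries the cyano group and C7 carries one hydrogen. Its partner is a thioketone: C1 is double-bonded to S5 and carries a methyl group and a cyclopropyl group. The product is one molecule with a new ring of six atoms, in which S5 is a ring sulfur bonded to C1 and C3. C1 has four different neighbours there: S5, C8, the methyl group and the cyclopropyl group. The product is drawn with one configuration at that centre.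

One set of geometries, optimised at B3LYP-D3(BJ)/def2-SVP, serves both levels; each reaction energy is taken between the separate, relaxed molecules of the two sides; electronic energies in the gas phase are used throughout.

From B3LYP/def2-SVP to B3LYP-D3(BJ)/def2-SVP this step's reaction energy goes from -24.6 kcal/mol to -34.6 kcal/mol: a shift of -10.0 kcal/mol.

In this class, with 160 steps counted, the median shift is -11.5 kcal/mol and eight of ten fall between -14.2 kcal/mol and -7.9 kcal/mol; this step, one of those counted, lies inside that span.

For a further step of this class, the estimate of the reaction energy at B3LYP-D3(BJ)/def2-SVP is the value at B3LYP/def2-SVP less 11.5 kcal/mol, with a margin of 3.6 kcal/mol (how far that span reaches from its median); that margin is on the change of level alone.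

Applied to this step, the rule turns -24.6 kcal/mol into -36.1 kcal/mol (less 11.5 kcal/mol); the calculation at B3LYP-D3(BJ)/def2-SVP has -34.6 kcal/mol, a gap of 1.5 kcal/mol, inside the margin; taken over unchanged, the value at B3LYP/def2-SVP would lie 10.0 kcal/mol from the one at B3LYP-D3(BJ)/def2-SVP.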